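Two bonds have to be made in `COC(=O)[C:5]#[N+:3][N-:7]C.C[C:8](CC(F)(F)F)=[O:2]>>COC(=O)[C:5]1=[N:3][N:7](C)[C@@:8](C)(CC(F)(F)F)[O:2]1`: C5-O2 and N7-C8. As drawn, C5 carries the ester group and is triply bonded to N3. N3 bears the formal positive charge and is joined to N7, which bears the formal negative charge and a methyl group. In the ketone, C8 carries a methyl group and a trifluoroethyl group, and it is doubly bonded to O2. No drawn bond breaks outright. C5-N3 drops to a double bond, and O2-C8 drops to a single bond. The product is a ring of five atoms: C5, N3, N7, C8 and O2.

As drawn, from left to right, this step is a 1,3-dipolar cycloaddition of a nitrile imine to a carbonyl group.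

A single saddle point lies between these two ends, and its barrier can be quoted as several different numbers, all correct. How high is it in bare electronic energy? And where does it stand as each further kind of energy takes its place?

The starting value needs a convention. What follows is electronic energy at ωB97M-V/def2-TZVP on geometries from B3LYP-D3(BJ)/def2-SVP in the gas phase, with each barrier counted from the separated molecules, wherever nothing else is named. For this step the calculation finds an 8.0 kcal/mol barrier above the separated molecules, in electronic energy at ωB97M-V/def2-TZVP//B3LYP-D3(BJ)/def2-SVP in the gas phase.

What happens once the zero-point energy of the vibrations enters? With that term included, the step has an 8.8 kcal/mol barrier above the separated molecules, in electronic energy with zero-point energy at ωB97M-V/def2-TZVP//B3LYP-D3(BJ)/def2-SVP in the gas phase.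

Where does enthalpy place the same saddle point? The next value is an 8.5 kcal/mol barrier above the separated molecules, in enthalpy at ωB97M-V/def2-TZVP//B3LYP-D3(BJ)/def2-SVP in the gas phase.

What does free energy make of it, with all vibrations still treated as harmonic? This kind of energy brings a 21.3 kcal/mol barrier above the separated molecules, in free energy (harmonic, 1 atm) at ωB97M-V/def2-TZVP//B3LYP-D3(BJ)/def2-SVP in the gas phase.

The softest vibrations raise a further question, and one treatment of them needs a word. In the treatment of low modes after Grimme, the entropy of each vibration lies between that of a harmonic oscillator and that of a free rotor, the softer the vibration, the closer to the rotor, while zero-point energy and enthalpy stay harmonic. Applied to this saddle point, it yields a 22.5 kcal/mol barrier above the separated molecules, in free energy (low modes after Grimme, 1 atm) at ωB97M-V/def2-TZVP//B3LYP-D3(BJ)/def2-SVP in the gas phase.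

One choice remains, the standard state. How do the two free energies read once it is changed? The harmonic treatment now yields a 19.4 kcal/mol barrier above the separated molecules, in free energy (harmonic, 1 M) at ωB97M-V/def2-TZVP//B3LYP-D3(BJ)/def2-SVP in the gas phase. The treatment after Grimme yields a 20.6 kcal/mol barrier above the separated molecules, in free energy (low modes after Grimme, 1 M) at ωB97M-V/def2-TZVP//B3LYP-D3(BJ)/def2-SVP in the gas phase.

Where does the step lead, once the ring of five atoms has closed? The geometry level reports a reaction energy of -37.5 kcal/mol between the minima at the two ends of the path, in electronic energy at B3LYP-D3(BJ)/def2-SVP in the gas phase. The step has a reaction energy of -45.3 kcal/mol between the minima at the two ends of the path, in electronic energy at ωB97M-V/def2-TZVP//B3LYP-D3(BJ)/def2-SVP in the gas phase.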